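Let us start with the bonds to be made and broken in `COC(=O)C[C:8](C)=[CH2:6].C[C:4](=[O:3])[O:7][OH:10]>>COC(=O)C[C@@:8]1(C)[CH2:6][O:10]1.C[C:4]([OH:3])=[O:7]`: C6-O10, C8-O10 and H10-O3 form, O10-H10 and O10-O7 break. Now read the two partners. In `[CH2:6]=[C:8](C)CC(=O)OC`, C8 carries a methyl group and a methylene that leads on to the methyl ester, and C6 is the methylene end of the double bond. In `C[C:4](=[O:3])[O:7][OH:10]`, C4 carries a methyl group, a double bond to O3 and a single bond to O7; O7 is joined to O10, and O10 holds H10.

What has to happen? O10 leaves O7 and binds to both C6 and C8, and H10 passes from O10 to O3. C6-C8 drops to a single bond, C4-O3 drops to a single bond, and O7-C4 rises to a double bond. The alkene ends up as `COC(=O)C[C@@]1(C)CO1`, with a three-membered ring of two carbons and one oxygen, and the peracid ends up as `CC(=O)O`.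

The step drawn here, read from left to right, is an epoxidation of an alkene by a peracid (the Prilezhaev reaction).

How high is the barrier of this step? And what happens to that number when you change the method, or what surrounds the molecules? One saddle point can carry several numbers, all correct, so you must always say what you are counting.

Here is our convention: energies are given in electronic energy at ωB97M-V/def2-TZVP//B3LYP-D3(BJ)/def2-SVP in the gas phase and a barrier is counted from the separated molecules, unless something else is named. For this step the calculation finds a 21.0 kcal/mol barrier above the separated molecules, in electronic energy at ωB97M-V/def2-TZVP//B3LYP-D3(BJ)/def2-SVP in the gas phase.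

Now turn to the level of theory. What does each one give? Keeping the structures of the saddle point and of the minima on both sides as B3LYP-D3(BJ)/def2-SVP gave them, the barrier in electronic energy above the separated molecules in the gas phase is 7.8 kcal/mol at B3LYP-D3(BJ)/def2-SVP, 7.1 kcal/mol at B3LYP-D3(BJ)/6-31G(d), 21.6 kcal/mol at ωB97X-D/def2-TZVP and 21.0 kcal/mol at ωB97M-V/def2-TZVP.

Take the level that made the geometries as your yardstick. How far do two of the others sit from it? With B3LYP-D3(BJ)/def2-SVP as the reference, B3LYP-D3(BJ)/6-31G(d)//B3LYP-D3(BJ)/def2-SVP moves the barrier, counted from the separated molecules, by no more than 0.7 kcal/mol, in electronic energy in the gas phase: the two values count as about the same. Then, with B3LYP-D3(BJ)/def2-SVP as the reference, ωB97X-D/def2-TZVP//B3LYP-D3(BJ)/def2-SVP gives a barrier, counted from the separated molecules, that is 13.8 kcal/mol higher, in electronic energy in the gas phase.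

Last come the surroundings. Put a continuum around the molecules: what moves? At B3LYP-D3(BJ)/def2-SVP, in electronic energy, a conductor-like polarizable continuum model of acetonitrile in place of the gas phase lowers the barrier, counted from the separated molecules, by 1.1 kcal/mol. Keep that solvent and change the model: at B3LYP-D3(BJ)/def2-SVP, in electronic energy, the SMD (solvation model based on density) continuum model of acetonitrile in place of the gas phase moves the barrier, counted from the separated molecules, by 0.1 kcal/mol: the two values count as about the same. Now change the solvent: at B3LYP-D3(BJ)/def2-SVP, in electronic energy, a conductor-like polarizable continuum model of toluene in place of the gas phase moves the barrier, counted from the separated molecules, by 0.4 kcal/mol: the two values count as about the same. One pairing remains: at B3LYP-D3(BJ)/def2-SVP, in electronic energy, the SMD (solvation model based on density) continuum model of toluene in place of the gas phase moves the barrier, counted from the separated molecules, by 0.7 kcal/mol: the two values count as about the same.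

Where does the step lead? The path shows a reaction energy of -52.5 kcal/mol between the minima at the two ends of the path, in electronic energy at B3LYP-D3(BJ)/def2-SVP in the gas phase. The step has a reaction energy of -52.5 kcal/mol between the minima at the two ends of the path, in electronic energy at ωB97M-V/def2-TZVP//B3LYP-D3(BJ)/def2-SVP in the gas phase.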